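`C[C@H:5]1[S:3][CH:7]=[C:4]1F`

The ring has four atoms: S3, C5, C4 and C7. C5 is bonded to the sulfur and carries a methyl group and a hydrogen. C4, its other neighbour in the ring, carries the fluorine. C7 is the second carbon on the sulfur; it carries a hydrogen and is joined to C4 by the double bond of the ring. The step as drawn is `C[C@H:5]1[S:3][CH:7]=[C:4]1F>>C/[CH:5]=[C:4](\F)[CH:7]=[S:3]`.

The step drawn here, read from left to right, is a four-electron ring opening of a 2H-thiete.

Which bonds change in the drawing? One bond breaks, S3-C5, and the ring opens. C4-C5 rises to a double bond, S3-C7 rises to a double bond, and C7-C4 drops to a single bond. The product is an open chain with the fluorine on C4 and the sulfur at one end, on C7.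

How high is the barrier to this opening, and how far does the number differ from level to level? The saddle point and the minima on both sides were optimised at B3LYP-D3(BJ)/def2-SVP, and each further level here is a single point on those structures. The setting, unless another is named: electronic energy, B3LYP-D3(BJ)/def2-SVP, the gas phase, with a barrier measured from the reactant at its lowest located minimum. For the opening itself, the calculation arrives at a barrier that comes to 22.6 kcal/mol above the reactant at its lowest located minimum, in electronic energy at B3LYP-D3(BJ)/def2-SVP in the gas phase.

What do the single points give? The one that leaves out the dispersion term shows a barrier that comes to 22.4 kcal/mol above the reactant at its lowest located minimum, in electronic energy at B3LYP/def2-SVP//B3LYP-D3(BJ)/def2-SVP in the gas phase. Then come two with one functional and two basis sets. The first of these yields a barrier that comes to 28.0 kcal/mol above the reactant at its lowest located minimum, in electronic energy at M06-2X/6-311+G(d,p)//B3LYP-D3(BJ)/def2-SVP in the gas phase. The second yields a barrier that comes to 29.0 kcal/mol above the reactant at its lowest located minimum, in electronic energy at M06-2X/def2-TZVP//B3LYP-D3(BJ)/def2-SVP in the gas phase. Another functional, with its dispersion term, brings a barrier that comes to 27.2 kcal/mol above the reactant at its lowest located minimum, in electronic energy at PBE0-D3(BJ)/def2-TZVP//B3LYP-D3(BJ)/def2-SVP in the gas phase. The last single point brings a barrier that comes to 28.4 kcal/mol above the reactant at its lowest located minimum, in electronic energy at ωB97X-D/def2-SVP//B3LYP-D3(BJ)/def2-SVP in the gas phase.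

What separates the two ends of the step? The optimised structures carry a -10.3 kcal/mol reaction energy between the reactant and the product, each at its lowest located minimum, in electronic energy at B3LYP-D3(BJ)/def2-SVP in the gas phase. The single point that leaves out the dispersion term shows a -11.0 kcal/mol reaction energy between the reactant and the product, each at its lowest located minimum, in electronic energy at B3LYP/def2-SVP//B3LYP-D3(BJ)/def2-SVP in the gas phase. The pair with one functional comes to a -6.1 kcal/mol reaction energy between the reactant and the product, each at its lowest located minimum, in electronic energy at M06-2X/6-311+G(d,p)//B3LYP-D3(BJ)/def2-SVP in the gas phase. Its second member comes to a -4.9 kcal/mol reaction energy between the reactant and the product, each at its lowest located minimum, in electronic energy at M06-2X/def2-TZVP//B3LYP-D3(BJ)/def2-SVP in the gas phase. Next stands a -3.1 kcal/mol reaction energy between the reactant and the product, each at its lowest located minimum, in electronic energy at PBE0-D3(BJ)/def2-TZVP//B3LYP-D3(BJ)/def2-SVP in the gas phase. The last single point brings a -6.0 kcal/mol reaction energy between the reactant and the product, each at its lowest located minimum, in electronic energy at ωB97X-D/def2-SVP//B3LYP-D3(BJ)/def2-SVP in the gas phase.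

How large is each shift of the barrier? The dispersion term comes first. At B3LYP-D3(BJ)/def2-SVP, in electronic energy, the D3(BJ) dispersion term moves the barrier, counted from the reactant at its lowest located minimum, by 0.2 kcal/mol: the two values count as about the same. Turning to the pair with one functional, with B3LYP-D3(BJ)/def2-SVP as the reference, M06-2X/6-311+G(d,p)//B3LYP-D3(BJ)/def2-SVP gives a barrier, counted from the reactant at its lowest located minimum, that is 5.4 kcal/mol higher, in electronic energy in the gas phase. For its second member, with B3LYP-D3(BJ)/def2-SVP as the reference, M06-2X/def2-TZVP//B3LYP-D3(BJ)/def2-SVP gives a barrier, counted from the reactant at its lowest located minimum, that is 6.4 kcal/mol higher, in electronic energy in the gas phase. Next, with B3LYP-D3(BJ)/def2-SVP as the reference, PBE0-D3(BJ)/def2-TZVP//B3LYP-D3(BJ)/def2-SVP gives a barrier, counted from the reactant at its lowest located minimum, that is 4.6 kcal/mol higher, in electronic energy in the gas phase. Finally, with B3LYP-D3(BJ)/def2-SVP as the reference, ωB97X-D/def2-SVP//B3LYP-D3(BJ)/def2-SVP gives a barrier, counted from the reactant at its lowest located minimum, that is 5.8 kcal/mol higher, in electronic energy in the gas phase.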